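`CC(C)(c1cccc(C(F)(F)F)c1)[CH:4]=[O+:2][BH3-:8]`

How much does the barrier of this step depend on the kind of calculation, and what should I allow for on the next step of its kind?

Start with the bonds: H8-C4 has to form and B8-H8 has to break, in this reaction: `CC(C)(c1cccc(C(F)(F)F)c1)[CH:4]=[O+:2][BH3-:8]>>CC(C)(c1cccc(C(F)(F)F)c1)[CH2:4][O:2][BH2:8]`. As drawn, from left to right, this step is a hydride shift from boron to carbon in the Lewis adduct of a borane and a carbonyl compound.

Take the left side atom by atom. The molecule `[BH3-:8][O+:2]=[CH:4]C(C)(C)c1cccc(C(F)(F)F)c1` is drawn with a chain of three reacting atoms: C4, O2 and B8. C4 is the carbonyl carbon. It bears one hydrogen, a double bond to O2 and a single bond to a quaternary carbon. That quaternary carbon has four neighbours: C4, two methyl groups and a benzene ring. The benzene ring has six carbons, and a trifluoromethyl group stands meta to the point where the ring joins the quaternary carbon. O2 carries a formal positive charge and has a single bond to B8. B8 carries a formal negative charge and bears three hydrogens, H8 among them.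

C4 and B8 have no bond to each other as drawn; each is bonded to O2. H8 therefore has to pass from B8 to C4, and C4-O2 drops to a single bond in the same step. Every bond on the list of changes lies among these four named atoms.

The product is `[BH2:8][O:2][CH2:4]C(C)(C)c1cccc(C(F)(F)F)c1`. Its new bond is H8-C4, and C4 now bears two hydrogens. B8 bears two hydrogens and O2, and neither O2 nor B8 has a formal charge.

Gas phase, electronic energies, barriers from the reactant at its lowest located minimum; the geometries come from B3LYP-D3(BJ)/def2-SVP. Between B3LYP-D3(BJ)/def2-SVP and ωB97M-V/def2-TZVP this step's barrier moves by -1.6 kcal/mol: from 15.0 kcal/mol to 13.4 kcal/mol. Eight of ten of the 120 steps of its class computed alike show a move between -2.6 kcal/mol and -0.8 kcal/mol, with a median of -1.8 kcal/mol: this step lies inside that span. A next step of this class computed alike: its barrier at B3LYP-D3(BJ)/def2-SVP plus the class's median, give or take 1.0 kcal/mol, is what to expect at ωB97M-V/def2-TZVP: it held in eight of ten or more of these steps. On this step itself 15.0 kcal/mol with the median added gives 13.2 kcal/mol, 0.2 kcal/mol from the 13.4 kcal/mol at ωB97M-V/def2-TZVP: within that allowance; with nothing added the two barriers lie 1.6 kcal/mol apart; this step is itself among the 120 steps counted.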